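I start from the drawn step: `c1(OC(F)(F)F)cccc(c1)C(=O)N(c1c(cc(c([c:5]1)Oc1c2[nH]c(=O)[nH]c2ccc1)F)F)C[CH:7]=[CH2:6]>>O(c1c(cc(F)c2[c:5]1[C@H:7](CN2C(c1cccc(OC(F)(F)F)c1)=O)[CH2:6])F)c1cccc2[nH]c(=O)[nH]c12`. C5 is the radical carbon of the fluorinated ring. It sits between the ring carbon bearing the amide nitrogen and the ring carbon bearing the aryloxy group. Two fluorines stand further round that ring. The amide nitrogen carries the aroyl group and the allyl group. In that allyl group, C7 is the internal alkene carbon and C6 is the methylene end. I fix the bond changes now. C7-C5 forms. C6-C7 becomes single, and C6 bears the radical in the product.

In kind, the step is a closure of a five-membered ring by an aryl radical onto an allyl group.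

Next, what to expect. From these structures the forecaster reasoned that an aryl radical would be very reactive and poorly stabilised. It expected a strongly exothermic closure with a small intrinsic barrier and an early transition state. The forecaster argued that the short tether through nitrogen would keep the alkene near the radical. Some cost should remain for reaching the reactive rotamer and for bending the nitrogen substituents into the ring plane. The forecaster expected a long forming bond at an early transition state. It reasoned that the ring constraint would shorten that bond slightly against an unconstrained intermolecular addition.

Now the transition state. I find a C7-C5 separation of 2.31 Å at the saddle point, beside C6-C7 measuring 1.35 Å in the transition state. The forecast of 2.30 Å for C7-C5 is 0.01 Å shorter than the calculated value. For the alkene bond in the reactant, I take C6-C7 at 1.33 Å at the path's reactant end. I set the closed ring next to it, with C7-C5 of length 1.53 Å at the path's end and C6-C7 at 1.48 Å at the path's end.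

What is the barrier? The zero is the path's first minimum, with gas-phase electronic energy. Geometries and energies were computed with OrbMol v2, a neural network potential. The ring closure has a barrier that comes to 2.1 kcal/mol. The blind forecast of 6.5 kcal/mol for the barrier lies 4.4 kcal/mol over the calculated value. Where does the step finish? I arrive at a -33.3 kcal/mol reaction energy from start to end of the path. One initial conformer stands behind the barrier. The potential aims to copy ωB97M-V with def2-TZVPD.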